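What can be read off the drawings? The cyanomethyl member runs `N#CC/[CH:3]=[CH:7]\[CH2:8][O:1][CH:9]=[CH2:6]>>N#CC[C@@H:3]([CH2:6][CH:9]=[O:1])[CH:7]=[CH2:8]`, and the 3-furyl member runs `c1cc(/[CH:3]=[CH:7]\[CH2:8][O:1][CH:9]=[CH2:6])co1>>c1cc([C@H:3]([CH2:6][CH:9]=[O:1])[CH:7]=[CH2:8])co1`. The only group that varies sits on C3: a cyanomethyl group in one ether, a 3-furyl ring in the other. C3 is itself a reacting atom, doubly bonded to C7 in the reactant, and it gains a bond in this step. C7 leads on to C8, C8 to O1, O1 to C9, and C9 is doubly bonded to C6. As drawn, C6-C3 forms and O1-C8 breaks, C9-O1 and C8-C7 rise to double bonds, and C6-C9 and C7-C3 drop to single bonds. The reacting atoms form a ring of six atoms at the transition state, a chair in both members.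

What should a group on C3 do to the barrier? The forecaster reasoned that a group able to delocalize positive and radical character should lower it. It thought the 3-furyl ring could do that, and it expected the nitrile of the cyanomethyl group to withdraw density through the methylene. The forecaster judged that the conjugation lost from the reactant should trim the benefit of the ring. It expected the 3-furyl member to have the lower barrier, and it guessed a figure for the gap.

Energies are given in electronic energy at ωB97M-V/def2-TZVP//B3LYP-D3(BJ)/def2-SVP in the gas phase, unless something else is named, and a barrier is counted from the reactant at its lowest located minimum. On the direction, the blind forecast that the 3-furyl member would have the lower barrier does not hold: the barrier in electronic energy above the reactant at its lowest located minimum at ωB97M-V/def2-TZVP//B3LYP-D3(BJ)/def2-SVP in the gas phase for the cyanomethyl member, 33.3 kcal/mol, is lower than that for the 3-furyl member, 35.6 kcal/mol. The blind forecast of 1.5 kcal/mol for the gap by which the 3-furyl member would lie below the other, both barriers taken in electronic energy above the reactant at its lowest located minimum at ωB97M-V/def2-TZVP//B3LYP-D3(BJ)/def2-SVP in the gas phase, came out 3.8 kcal/mol too large. What exactly separates the two members? The barrier in electronic energy above the reactant at its lowest located minimum at ωB97M-V/def2-TZVP//B3LYP-D3(BJ)/def2-SVP in the gas phase of the 3-furyl member lies 2.3 kcal/mol above that of the cyanomethyl member. And with the energies from the geometry optimisation itself? The barrier in electronic energy above the reactant at its lowest located minimum at B3LYP-D3(BJ)/def2-SVP in the gas phase for the 3-furyl member, 30.2 kcal/mol, is higher than that for the cyanomethyl member, 27.8 kcal/mol.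

Now each member's transition state needs a look, one bond at a time. The charges are IAO charges and the bond orders are of Wiberg's kind, in the IAO basis, at B3LYP-D3(BJ)/def2-SVP. The varied group stands on C3. The next bond to ask about is C6-C3. How long is it at each saddle point? C6-C3 at the transition state of the cyanomethyl member, 2.36 Å, is shorter than that bond at the transition state of the 3-furyl member, 2.43 Å. And the bond that breaks, at the other end of the ring? O1-C8 at the transition state of the cyanomethyl member, 1.91 Å, is shorter than that bond at the transition state of the 3-furyl member, 1.97 Å. How do the two bonds compare within each member? O1-C8 is further along than C6-C3 at the transition state of the cyanomethyl member, and O1-C8 is further along than C6-C3 at the transition state of the 3-furyl member. Where on the path do the saddle points sit? The transition state is central in both members. What of the charges on the reacting atoms? The two members are about the same in the charge on C6, the charge on O1, the charge on C8 and the charge on C3, all at the transition state. Where does the step end? The reaction energy in electronic energy between the separate, relaxed molecules of the two sides at ωB97M-V/def2-TZVP//B3LYP-D3(BJ)/def2-SVP in the gas phase for the 3-furyl member, -14.1 kcal/mol, is higher than that for the cyanomethyl member, -19.7 kcal/mol.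

Does the barrier go along with the O1-C8 distance at the transition state?

In this pair the lower barrier in electronic energy above the reactant at its lowest located minimum at ωB97M-V/def2-TZVP//B3LYP-D3(BJ)/def2-SVP in the gas phase goes with the shorter O1-C8 distance at the transition state.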